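Two molecules meet here. `[N-:8]=[N+:5]=[O:6]` is a chain of three atoms: N8 at one end with a formal negative charge, N5 in the middle with a formal positive charge, and O6 at the other end. `COB(OC)[CH:4]=[CH2:9]` has a carbon-carbon double bond between C4 and C9. C4 carries one hydrogen atom and the boron atom, and that boron atom carries two methoxy groups. C9 is the methylene end and carries two hydrogen atoms.

Which end of the chain can go to which carbon? There are two answers. On the substituted carbon at nitrogen path, N8-C4 forms and O6-C9 forms, and the product is `COB(OC)[C@H:4]1[CH2:9][O:6][N:5]=[N:8]1`. On the substituted carbon at oxygen path, O6-C4 forms and N8-C9 forms, and the product is `COB(OC)[C@H:4]1[CH2:9][N:8]=[N:5][O:6]1`. Each product has a ring of five atoms with the boron group on C4, and each keeps a double bond between the two nitrogen atoms as drawn. On both paths C4-C9 drops to a single bond, and O6-N5 drops to a single bond.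

Which path should have the lower barrier, judging by the structures alone? The forecaster reasoned that the negatively charged end N8 would take part in the orbital interaction in either direction. It reasoned that O6 would form its bond late and weakly. The forecaster argued that the boron atom would pull electron density out of the double bond toward its empty orbital. The forecaster expected the larger frontier orbital coefficient on C9. The main new bond should then join N8 to C9, and O6 should close onto C4. The smaller oxygen end was thought to approach the boron-bearing carbon more readily. The forecaster reasoned that negative charge appearing on C4 would be shared with the empty boron orbital. The forecaster expected that the path placing the substituted carbon at oxygen would have the lower barrier.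

Unless something else is named, barriers are counted from the separated molecules and given in electronic energy, in the gas phase, at ωB97M-V/def2-TZVP//B3LYP-D3(BJ)/def2-SVP. On the question of the two barriers, the blind forecast that the substituted carbon at oxygen path would have the lower barrier does not hold: the barrier in electronic energy above the separated molecules at ωB97M-V/def2-TZVP//B3LYP-D3(BJ)/def2-SVP in the gas phase on the substituted carbon at oxygen path, 25.9 kcal/mol, and that on the substituted carbon at nitrogen path, 25.3 kcal/mol, are about the same.

How far apart do these two values stand? The barrier in electronic energy above the separated molecules at ωB97M-V/def2-TZVP//B3LYP-D3(BJ)/def2-SVP in the gas phase of the substituted carbon at nitrogen path and that of the substituted carbon at oxygen path lie 0.6 kcal/mol apart, which counts as about the same. The substituted carbon at nitrogen path and the substituted carbon at oxygen path lie too close to name a winner.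

What do the two saddle points look like? On each path the reacting atoms form a ring of five atoms. By bond order is meant the Wiberg bond order in the IAO basis, by charge the IAO charge, at B3LYP-D3(BJ)/def2-SVP. For the place of the saddle point along the way, the transition state is central in both paths.

How far have the new bonds come? O6-C9 has covered 41% of the way to its product bond order at the transition state of the substituted carbon at nitrogen path, and N8-C4 has covered 43% of the way to its product bond order. The other ring has its own pair of new bonds: O6-C4 has covered 34% of the way to its product bond order at the transition state of the substituted carbon at oxygen path, and N8-C9 has covered 50% of the way to its product bond order.

Where does the charge sit in these two structures? For the nitrogen end of the chain, the charge on N8 at the transition state of the substituted carbon at oxygen path, -0.15 e, and that at the transition state of the substituted carbon at nitrogen path, -0.16 e, are about the same. The other end of the chain comes to -0.27 e on O6 at the transition state of the substituted carbon at nitrogen path and -0.29 e on O6 at the transition state of the substituted carbon at oxygen path. The two alkene carbons come to -0.28 e on C4 at the transition state of the substituted carbon at nitrogen path and -0.17 e on C9. Their counterparts carry -0.22 e on C4 at the transition state of the substituted carbon at oxygen path and -0.23 e on C9.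

What about the two rings as finished molecules? The reaction energy in electronic energy between the separate, relaxed molecules of the two sides at ωB97M-V/def2-TZVP//B3LYP-D3(BJ)/def2-SVP in the gas phase on the substituted carbon at oxygen path, -10.1 kcal/mol, and that on the substituted carbon at nitrogen path, -10.8 kcal/mol, are about the same.

One more pair of barriers remains to be set side by side: the barrier in electronic energy above the separated molecules at B3LYP-D3(BJ)/def2-SVP in the gas phase on the substituted carbon at oxygen path, 20.1 kcal/mol, and that on the substituted carbon at nitrogen path, 20.1 kcal/mol, are about the same.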